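The forecaster could see the two structures, the bonds that change, the level of theory and the medium. It could see no energy, no distance and no bond order from the calculation. The step as drawn is `CC[S:6][O:7][CH2:5][C:8]#[C:4]c1c(F)c(F)c(F)c(F)c1F>>CC[S@:6](=[O:7])[C:4](c1c(F)c(F)c(F)c(F)c1F)=[C:8]=[CH2:5]`.

What do the structures themselves say? On the left, an ethyl group sits on sulfur S6, and S6 is joined to oxygen O7. O7 is joined to the methylene carbon C5, and C5 is joined to C8. C8 is triple bonded to C4, which carries the pentafluorophenyl ring. On the right, S6 still carries its ethyl group, but it is doubly bonded to O7 and singly bonded to C4. C4 keeps the ring, and C8 is now double bonded to both C4 and C5. One bond forms, C4-S6, and one breaks, C5-O7. The chain S6, O7, C5, C8, C4 has five atoms, and joining its two ends closes a ring of five atoms.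

As drawn, from left to right, this step is a [2,3]-sigmatropic rearrangement of a propargylic sulfenate to an allenyl sulfoxide.

How high should the barrier be? The forecaster reasoned that sulfur was soft and nucleophilic and that oxygen was a good leaving partner for it. It concluded that the migration should be easy in itself. The forecaster expected C4 to take on some negative character as the new bond to sulfur formed, and it reasoned that the electron-poor ring would stabilise that build-up. The forecaster thought that the ethyl group would make sulfur a slightly better nucleophile. It concluded that both groups should help the step along, and it guessed a figure for the barrier.

What should the transition state look like? The forecaster pictured a long partial bond between C4 and S6. It expected C5-O7 to be stretched beyond its normal length yet still unsevered. It guessed a distance for each of these two bonds. The forecaster judged that the transition state would be central. It reasoned that the breaking bond would be substantially elongated and that the forming bond would stand roughly midway between nonbonded and bonded.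

What does the calculation give for the energy? Unless the sentence names something else, read every energy as electronic energy at ωB97M-V/def2-TZVP on geometries from B3LYP-D3(BJ)/def2-SVP in the gas phase and every barrier as measured from the reactant at its lowest located minimum. Does the path pause anywhere on its way? The path runs in one stage. For the step as a whole the calculation finds a -2.5 kcal/mol reaction energy at ωB97M-V/def2-TZVP//B3LYP-D3(BJ)/def2-SVP in the gas phase, in electronic energy, between the reactant and the product, each at its lowest located minimum. Between the two ends stands a barrier of 22.0 kcal/mol at ωB97M-V/def2-TZVP//B3LYP-D3(BJ)/def2-SVP in the gas phase, in electronic energy, above the reactant at its lowest located minimum. The blind forecast of 20.0 kcal/mol for the barrier in electronic energy above the reactant at its lowest located minimum at ωB97M-V/def2-TZVP//B3LYP-D3(BJ)/def2-SVP in the gas phase turned out 2.0 kcal/mol too low, which counts as a hit.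

Where do the two changing bonds stand in space? The new bond ends up with a C4-S6 distance of 1.87 Å at the product end of the path, and the optimised saddle point has a C4-S6 distance of 2.24 Å at the transition state. The forecast of 2.40 Å for C4-S6 turned out 0.16 Å too long.

The carbon-oxygen bond starts with a C5-O7 distance of 1.42 Å at the reactant end of the path and reaches a C5-O7 distance of 1.80 Å at the transition state. The forecast of 1.95 Å for C5-O7 turned out 0.15 Å too long, which counts as a hit.

What do the electrons do meanwhile? Charges are IAO charges and bond orders are Wiberg bond orders in the IAO basis, at B3LYP-D3(BJ)/def2-SVP. The optimised structure has a C4-S6 bond order of 0.45 at the transition state and a C5-O7 bond order of 0.53. The other three links of the chain carry a C8-C5 bond order of 1.39, an O7-S6 bond order of 1.10 and a C4-C8 bond order of 2.17. The two atoms of the sulfur-oxygen link come next. S6 moves from a charge of 0.31 e on S6 at the reactant end of the path to a charge of 0.71 e on S6 at the transition state. O7 moves from a charge of -0.50 e on O7 at the reactant end of the path to a charge of -0.64 e on O7 at the transition state.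

How far along the path does the saddle point lie? Counted against the two ends, C4-S6 has covered 59% of the way to its product bond order, and C5-O7 has covered 45% of the way to its product bond order. On average the two forming and breaking bonds stand at 52% of their change in bond order. The blind forecast that the transition state would be central holds: the transition state is central.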